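In `C[N:3]([SiH3:9])[C:4](c1ccc([N+](=O)[O-])cc1)=[O:8]>>C/[N:3]=[C:4](\c1ccc([N+](=O)[O-])cc1)[O:8][SiH3:9]`, Si9-O8 has to form and Si9-N3 has to break. The step drawn here, read from left to right, is a 1,3-shift of a silyl group from nitrogen to oxygen. Take nothing beyond what the drawing shows. On the left, Si9 is bonded to N3, which also carries the methyl group, and O8 is joined to C4 by a double bond. C4 also carries the nitrophenyl ring, whose nitro group stands para to it. On the right, Si9 is bonded to O8, and N3 is joined to C4 by a double bond. C4 stands between N3 and O8 on both sides, so the silyl group moves between two neighbours of that carbon. N3-C4 rises to a double bond, and C4-O8 drops to a single bond. The methyl group and the nitrophenyl ring keep their places on N3 and C4. Each of these statements rests on the drawn lines and on nothing else. Si9 is the atom to watch, and O8 and N3 are its two partners.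

That much is bookkeeping, and bookkeeping carries a sceptic only as far as the drawn lines. Energies and bond orders have to come from the calculation, and their terms are fixed here, ahead of any number. What follows is electronic energy at B3LYP-D3(BJ)/def2-SVP in the gas phase wherever nothing else is named, with each barrier counted from the minimum at the reactant end of the path. By bond order is meant the Wiberg bond order in the IAO basis. The path has a single stage.

Where, then, does the transition state lie? The transition state lies at 47% of the stretch of the path in which the bonds change. What do Si9-O8 and Si9-N3 look like at that spot? 47% into the stretch of the path in which the bonds change, the electronic energy at B3LYP-D3(BJ)/def2-SVP in the gas phase stands at 12.6 kcal/mol above the minimum at the reactant end of the path; Si9-O8 is 1.93 Å long (bond order 0.45), Si9-N3 is 2.02 Å long (0.46). How high is the barrier, and what does a second level of theory make of it? The calculation finds a 12.6 kcal/mol barrier in electronic energy above the minimum at the reactant end of the path at B3LYP-D3(BJ)/def2-SVP in the gas phase. Beside it stands a 10.9 kcal/mol barrier in electronic energy above the minimum at the reactant end of the path at ωB97M-V/def2-TZVP//B3LYP-D3(BJ)/def2-SVP in the gas phase. How far have the bond changes come at that transition state? Judged by how far the bond changes have come at the transition state, 52% on average (under 40% early, over 60% late), the transition state is central; the per cent of the stretch says where it lies on the way, which is another measure.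

One point is thin evidence. The next bond to ask about is Si9-N3. What is left of Si9-N3, and what has become of Si9-O8, at a point past the transition state? 74% into the stretch of the path in which the bonds change, the electronic energy at B3LYP-D3(BJ)/def2-SVP in the gas phase stands at 8.8 kcal/mol above the minimum at the reactant end of the path; Si9-O8 is 1.78 Å long (bond order 0.64), Si9-N3 is 2.28 Å long (0.24). The point at 74% of that stretch is not the path's end: its energy stands 4.2 kcal/mol above the minimum at the product end of the path. The step carries a reaction energy of 4.6 kcal/mol in electronic energy between the minima at the two ends of the path at B3LYP-D3(BJ)/def2-SVP in the gas phase.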